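`C/[CH:7]=[CH:4]/[CH:3]=[CH:1]\[CH:11]=[CH:10]/[CH3:8]`

A: The carbon chain from C8 to C7 stays the same in both reactions, with its three double bonds and with H8 sitting on C8 at one end: `C/[CH:7]=[CH:4]/[CH:3]=[CH:1]\[CH:11]=[CH:10]/[CH3:8]>>C[CH2:7]/[CH:4]=[CH:3]\[CH:1]=[CH:11]/[CH:10]=[CH2:8]` for the methyl member and `C[Si](C)(C)/[CH:7]=[CH:4]/[CH:3]=[CH:1]\[CH:11]=[CH:10]/[CH3:8]>>C[Si](C)(C)[CH2:7]/[CH:4]=[CH:3]\[CH:1]=[CH:11]/[CH:10]=[CH2:8]` for the trimethylsilyl member.

B: And what happens to that chain in each?

A: H8-C8 breaks and H8-C7 forms, with H8 passing from one end of the chain to the other. C4-C7 drops to a single bond, C3-C4 rises to a double bond, C1-C3 drops to a single bond, C11-C1 rises to a double bond, C10-C11 drops to a single bond and C8-C10 rises to a double bond.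

B: So where do the two reactions part?

A: At one group, the one on C7: a methyl group in one member, a trimethylsilyl group in the other. Everything else in the drawings is alike.

B: Then the group sits directly on an atom that gains a bond, at the opposite end of the chain from C8. What does it do to the barrier? And what does it do at the transition state, at C7 and at C8?

A: Start with the barrier. The level is ωB97M-V/def2-TZVP//B3LYP-D3(BJ)/def2-SVP in the gas phase, the energies are given in electronic energy and a barrier is counted from the reactant at its lowest located minimum, unless something else is named. In the calculation, from the methyl member to the trimethylsilyl member the barrier in electronic energy above the reactant at its lowest located minimum at ωB97M-V/def2-TZVP//B3LYP-D3(BJ)/def2-SVP in the gas phase goes down by 1.9 kcal/mol, from 30.2 kcal/mol to 28.3 kcal/mol.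

B: Now the transition states, one bond at a time. For the bonds and atoms, what do the terms mean?

A: Here by bond order is meant the Wiberg bond order in the IAO basis, by charge the IAO charge, at B3LYP-D3(BJ)/def2-SVP.

B: The group stands on C7, so take H8-C7 and set it beside H8-C8. How long are they in each member?

A: H8-C7 at the transition state of the methyl member, 1.35 Å, is shorter than H8-C8, 1.39 Å, and H8-C7 at the transition state of the trimethylsilyl member, 1.36 Å, is shorter than H8-C8, 1.40 Å.

B: And across the two members, do those distances differ? What about the charges on H8 and C8?

A: The two members are about the same in the H8-C7 distance, the H8-C8 distance, the charge on H8 and the charge on C8, all at the transition state.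

B: How far has each bond come, then, within its own member?

A: At the transition state of the methyl member, H8-C8 and H8-C7 are about equally far along, and H8-C8 and H8-C7 are about equally far along at the transition state of the trimethylsilyl member.

B: Where on the path does that place each saddle point?

A: The transition state is central in both members.

B: That leaves C7 itself, the carbon carrying the group. What charge does it hold there?

A: The charge on C7 at the transition state of the trimethylsilyl member, -0.47 e, is more negative than that at the transition state of the methyl member, -0.17 e.

B: Where does each step end, once H8 has arrived on C7 and C8 has become a methylene end?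

A: The reaction energy in electronic energy between the reactant and the product, each at its lowest located minimum at ωB97M-V/def2-TZVP//B3LYP-D3(BJ)/def2-SVP in the gas phase for the methyl member, 3.2 kcal/mol, is higher than that for the trimethylsilyl member, 0.1 kcal/mol.

B: One last check on the barrier. How does it come out with the energies taken from the geometry calculation itself?

A: There the barrier in electronic energy above the reactant at its lowest located minimum at B3LYP-D3(BJ)/def2-SVP in the gas phase for the trimethylsilyl member, 22.7 kcal/mol, is lower than that for the methyl member, 24.5 kcal/mol.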